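On seeing `C=[C:3]1[CH-:1][C@@H:6](C)[N+:5]1(N)N`, the forecaster thought of a four-membered ring ready to open. As drawn, the ring holds C1, C3, N5 and C6. C1 carries a formal negative charge and N5 a formal positive one. N5 bears two amino groups, C3 an exocyclic methylene group, and C6 a methyl group. In the product `C=[C:3](/[CH:1]=[CH:6]\C)[N:5](N)N` the ring is gone. N5-C6 breaks, C1-C6 rises to a double bond, and both formal charges disappear from the drawing.

The forecaster reasoned that the lone pair on C1 would be pushed toward C6 while the nitrogen departs. It reasoned that the opening of the small ring and the cancelling of the separated charges should give a strong driving force. The forecaster held that the amino groups would let the nitrogen leave readily, and that the methylene group on C3 would allow conjugation in the developing diene. The forecaster concluded that the transition state should come early, with the breaking bond only somewhat stretched beyond its length in the ring. It expected the barrier to be small.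

The geometry comes before any energy. The calculation gives an N5-C6 distance of 1.57 Å at the reactant end of the path and an N5-C6 distance of 1.88 Å at the transition state. How far the bonds have changed at that point needs a definition: by bond order is meant the Wiberg bond order in the IAO basis, by charge the IAO charge, at B3LYP-D3(BJ)/def2-SVP. With it, the calculation gives an N5-C6 bond order of 0.56 at the transition state, and N5-C6 stands at 34% of its change in bond order. The two carbon-carbon bonds of the ring that adjoin C1 show a C1-C6 bond order of 1.24 and a C3-C1 bond order of 1.30. The charges can be asked about at both ends of the breaking bond. On the nitrogen the calculation finds a charge of 0.22 e on N5 at the reactant end of the path and a charge of 0.11 e on N5 at the transition state. On the carbon it finds a charge of 0.03 e on C6 at the reactant end of the path and a charge of 0.03 e on C6 at the transition state. As for the course of the opening, the path has a single stage.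

For the energies a convention is needed: barriers are counted from the minimum at the reactant end of the path; unless something else is named they are given in electronic energy, in the gas phase, at ωB97M-V/def2-TZVP//B3LYP-D3(BJ)/def2-SVP. The calculation gives a 12.6 kcal/mol barrier in electronic energy above the minimum at the reactant end of the path at ωB97M-V/def2-TZVP//B3LYP-D3(BJ)/def2-SVP in the gas phase. For the whole step it gives a reaction energy of -46.7 kcal/mol in electronic energy between the minima at the two ends of the path at ωB97M-V/def2-TZVP//B3LYP-D3(BJ)/def2-SVP in the gas phase.

The guesses can now be taken one at a time. On the position of the saddle point along the path, the blind forecast that the transition state would be early holds: the transition state is early. On the length of the breaking bond, the blind forecast of 2.00 Å for N5-C6 at the transition state came out 0.12 Å too long, which counts as a hit. On the height of the climb, the blind forecast of 8.0 kcal/mol for the barrier in electronic energy above the minimum at the reactant end of the path at ωB97M-V/def2-TZVP//B3LYP-D3(BJ)/def2-SVP in the gas phase came out 4.6 kcal/mol too low.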